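Read as drawn, `[CH:2]#[N+:8][CH2-:4].C=CC(=O)[CH:5]=[CH2:7]>>C=CC(=O)[C@@H:5]1[CH2:4][N:8]=[CH:2][CH2:7]1` has hydrogen alone on the outer atoms of one partner and a carbonyl group directly on one reacting atom of the other. As drawn, from left to right, this step is a 1,3-dipolar cycloaddition of a nitrile ylide to an alkene. The nitrile ylide `[CH:2]#[N+:8][CH2-:4]` is a chain of three heavy atoms, C2, N8 and C4. C2 bears one hydrogen and is joined to N8 by the triple bond. N8 carries the formal positive charge. C4 bears two hydrogens and carries the formal negative charge. The alkene `C=CC(=O)[CH:5]=[CH2:7]` is a ketone with a vinyl group on each side of its carbonyl carbon. One of these vinyl groups reacts, through C5 and C7. C5 bears one hydrogen and is bonded directly to the carbonyl carbon; C7 is the methylene end of that vinyl group, two bonds away from the carbonyl carbon. The other vinyl group and the carbonyl oxygen lie outside the labelled atoms, and the drawing carries both through unchanged. Two bonds form in this step. C2-C7 forms between the one-hydrogen end of the ylide and the methylene end of the alkene. C4-C5 forms between the methylene end of the ylide and the alkene carbon that bears the carbonyl group. C7-C5 drops to a single bond, and C2-N8 drops from a triple to a double bond. The product `C=CC(=O)[C@@H:5]1[CH2:4][N:8]=[CH:2][CH2:7]1` has a new five-membered ring of C2, C7, C5, C4 and N8, with nitrogen as its one heteroatom, and the formal charges on N8 and C4 are gone. C5 now bears its hydrogen, the carbonyl group with the remaining vinyl group, C4 and C7, and it is drawn as a stereocentre of one configuration.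

Gas phase, electronic energies, barriers from the complex of the two partners; the geometries come from B3LYP-D3(BJ)/def2-SVP. The barriers here count from the complex to which the two molecules first bind: at M06-2X/def2-TZVP it lies 5.0 kcal/mol below them, and from them the barrier would read -2.4 kcal/mol, a negative number. +0.1 kcal/mol: by so much this step's barrier moves from M06-2X/def2-TZVP, 2.6 kcal/mol, to ωB97M-V/def2-TZVP, 2.7 kcal/mol. Eight of ten of the 193 steps of its class computed alike show a move between -0.3 kcal/mol and +0.5 kcal/mol, with a median of 0.0 kcal/mol: this step lies inside that span. The class's median move, 0.0 kcal/mol, is small: what counts on a next step of this class computed alike is the allowance: the barrier at M06-2X/def2-TZVP with the median added came within 0.5 kcal/mol of the barrier at ωB97M-V/def2-TZVP in eight of ten or more of these steps. For this step too the sum came within the allowance: 2.6 kcal/mol, 0.1 kcal/mol from its barrier at ωB97M-V/def2-TZVP; taken as it is, the barrier at M06-2X/def2-TZVP misses that at ωB97M-V/def2-TZVP by 0.1 kcal/mol; this step is itself among the 193 steps counted.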